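`C[C@H:6]1[CH:8]=[C:2](C2CCCC2)[CH2:5][S:3]1(=O)=O>>C/[CH:6]=[CH:8]/[C:2](C1CCCC1)=[CH2:5].O=[S:3]=O`

`CC(=O)OC[C:2]1=[CH:8][C@H:6](C)[S:3](=O)(=O)[CH2:5]1>>CC(=O)OC[C:2](/[CH:8]=[CH:6]/C)=[CH2:5].O=[S:3]=O`

The two reactions drawn here belong to one class: read from left to right, each is a cheletropic loss of sulfur dioxide from a 3-sulfolene to a diene.

One group separates the two structures: on C2 the cyclopentyl member carries a cyclopentyl ring, and the acetoxymethyl member carries an acetoxymethyl group, a methylene linked through oxygen to an acetyl. Everything else is common to both. Each starting molecule is a five-membered ring of S3, C5, C2, C8 and C6, with two oxygens on the sulfur, a double bond between C8 and C2, and a methyl on the stereocentre C6. In both reactions C6-S3 and C5-S3 break, and the sulfur leaves the ring with its two oxygens. No bond forms between atoms that were unbonded. The carbon chain rearranges its double bonds: C6-C8 rises to a double bond, C8-C2 drops to a single bond and C2-C5 rises to a double bond. The changed group stands on C2, which neither gains nor loses a neighbour; C2 is next to C5, one of the two carbons that lose their bond to S3, and it is also next to C8. The products are sulfur dioxide and an open-chain diene, with C5 as a terminal methylene, C6 still holding the methyl, and the changed group still on C2.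

The two barriers have the same kind of zero: the reactant at its lowest located minimum; both media use one set of geometries, optimised in the gas phase; no lower barrier is named where the two lie within 1.0 kcal/mol; electronic energy and the level B3LYP-D3(BJ)/def2-SVP apply to every barrier here.

In the gas phase the barrier is 18.7 kcal/mol for the cyclopentyl member and 16.2 kcal/mol for the acetoxymethyl member, a gap of 2.5 kcal/mol with the acetoxymethyl member as the lower.

In a conductor-like polarizable continuum model of toluene the calculation gives 19.0 kcal/mol for the cyclopentyl member and 17.6 kcal/mol for the acetoxymethyl member: the two lie 1.4 kcal/mol apart, and the acetoxymethyl member has the lower barrier.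

Between the gas phase and the conductor-like model of toluene the two barriers move by +0.3 kcal/mol (the cyclopentyl member) and +1.4 kcal/mol (the acetoxymethyl member); taken as the acetoxymethyl member's barrier less the cyclopentyl member's, the gap is -2.5 kcal/mol in the gas phase and -1.4 kcal/mol in the conductor-like model of toluene, a move of 1.1 kcal/mol.

Taking the counted pairs of the class together, 397 pairs of 293 reactions, a barrier's move has a median size of 0.6 kcal/mol, a gap's move one of 0.4 kcal/mol, and eight of ten gaps move by no more than 0.8 kcal/mol; where the gap is called in the gas phase, in 225 pairs, the order holds in the conductor-like model of toluene in 197, turns in none and is too close to call in 28; this pair is among those counted.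

When a further pair of the class is taken up, the gap in the conductor-like model of toluene is usually found within 0.8 kcal/mol of the gap in the gas phase; a single barrier moves further, though by less than twice as much: 0.6 kcal/mol in the median against 0.4 kcal/mol; these numbers leave aside how near the continuum model comes to the truth.

Worked on this pair: a move of 1.1 kcal/mol, beyond the allowance of 0.8 kcal/mol; and the order stands: the lower barrier is the acetoxymethyl member's in the gas phase and in the conductor-like model of toluene.

How often such an estimate holds was counted on some computed cases of the class; for further cases it may hold less often.

With the geometries unchanged, a better level, ωB97M-V/def2-TZVP, gives gas-phase barriers of 33.3 kcal/mol for the cyclopentyl member and 30.7 kcal/mol for the acetoxymethyl member.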